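Question: the open chain `C[C:8](C)=[N:7][CH:3]=[C:4]=N` can close to a ring along two paths; which bonds change, what separates the paths, and how do their computed barriers stand to each other?

Start with the groups as drawn. C8 carries two methyl groups and is doubly bonded to N7. N7 is singly bonded to C3, which bears one hydrogen. C3 is doubly bonded to C4, and C4 is doubly bonded again to a terminal nitrogen that holds one hydrogen. C4 has no further substituent. The chain C8, N7, C3, C4 has four atoms, so joining its ends gives a four-membered ring.

The bond changes are the same on both paths. C8-C4 forms. C3-C4 drops to a single bond, C3-N7 rises to a double bond, and C8-N7 drops to a single bond. The terminal nitrogen stays doubly bonded to C4 and ends outside the ring. Path 1 reads `C[C:8](C)=[N:7][CH:3]=[C:4]=N>>[H]/N=[C:4]1\[CH:3]=[N:7][C:8]1(C)C` and leads to `[H]/N=C1\C=NC1(C)C`. Path 2 leads to `[H]/N=C1/C=NC1(C)C`. The two products are the two arrangements about this exocyclic double bond, with the hydrogen of the terminal nitrogen on one side or the other. On each path the reacting atoms form a ring of four atoms at the transition state.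

What would one expect from the structures alone? The forecaster reasoned that the two closures share the same bending of the cumulated unit and the same bond formation. It reasoned that the hydrogen on the terminal nitrogen would have to swing into the plane of the new ring as the closure proceeds. To the forecaster, path 1 would bring this hydrogen toward C3 and its single hydrogen, and the lone pair of the nitrogen would then face the two methyl groups on C8. Path 2 would, in the forecaster's view, push the hydrogen against the approaching methyl groups. The forecaster assumed that the electronic side would be equal on the two paths. The forecaster expected that path 1 would have the lower barrier, and it thought that the margin would come only from the contact with the methyl groups.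

A convention comes before any energy: unless something else is named, an energy here is an electronic energy at ωB97M-V/def2-TZVP on geometries from B3LYP-D3(BJ)/def2-SVP in the gas phase, and a barrier is counted from the minimum at the reactant end of the path. On the ranking of the two closures, the blind forecast that path 1 would have the lower barrier does not hold: the barrier in electronic energy above the minimum at the reactant end of the path at ωB97M-V/def2-TZVP//B3LYP-D3(BJ)/def2-SVP in the gas phase on path 1, 38.9 kcal/mol, is higher than that on path 2, 35.7 kcal/mol. As to the size of the separation: the blind forecast of 1.5 kcal/mol for the gap by which path 1 would lie below the other, both barriers taken in electronic energy above the minimum at the reactant end of the path at ωB97M-V/def2-TZVP//B3LYP-D3(BJ)/def2-SVP in the gas phase, came out 4.7 kcal/mol too large.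

Stated as a difference, the barrier in electronic energy above the minimum at the reactant end of the path at ωB97M-V/def2-TZVP//B3LYP-D3(BJ)/def2-SVP in the gas phase of path 2 lies 3.2 kcal/mol below that of path 1. The geometry's own method finds a 38.6 kcal/mol barrier in electronic energy above the minimum at the reactant end of the path at B3LYP-D3(BJ)/def2-SVP in the gas phase on path 1. Beside it stands a 35.2 kcal/mol barrier in electronic energy above the minimum at the reactant end of the path at B3LYP-D3(BJ)/def2-SVP in the gas phase on path 2. The verdict of the calculation is that path 2 is favoured over path 1, of the paths computed.

Next, the products. The reaction energy in electronic energy between the minima at the two ends of the path at ωB97M-V/def2-TZVP//B3LYP-D3(BJ)/def2-SVP in the gas phase on path 1, -4.3 kcal/mol, and that on path 2, -4.8 kcal/mol, are about the same.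

Finally, what do the two transition states look like? For the new bond, the bond orders are of Wiberg's kind, in the IAO basis, at B3LYP-D3(BJ)/def2-SVP. By that measure the share of its change in bond order that C8-C4 has made at the transition state of path 1, 41%, and that at the transition state of path 2, 41%, are about the same. On where the saddle points lie along the way, the transition state is central in both paths.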